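`Br[C:2]#[N+:5][O-:1].O=C[C:7](F)=[CH2:8]>>O=C[C@:7]1(F)[O:1][N:5]=[C:2](Br)[CH2:8]1`

`N#C[C:2]#[N+:5][O-:1].O=C[C:7](F)=[CH2:8]>>N#C[C:2]1=[N:5][O:1][C@:7](F)(C=O)[CH2:8]1`

One class holds both reactions shown: taken from left to right as drawn, either one is a 1,3-dipolar cycloaddition of a nitrile oxide to an alkene.

The single change between the two reactions is the group on C2: a bromine atom in the bromo member, a cyano group in the cyano member. On the left-hand side of each reaction stand two molecules. One is the nitrile oxide, a chain of C2, N5 and O1, with C2 triple-bonded to N5, a formal positive charge on N5 and a formal negative charge on O1. The other is the alkene, whose double bond joins C7, bearing fluorine and a formyl group, to the terminal methylene carbon C8. On the right-hand side stands one molecule, with a five-membered ring of O1, N5, C2, C8 and C7. In both members two bonds form, C2-C8 and O1-C7. C8-C7 drops to a single bond, C2-N5 is drawn double on the right-hand side, and the formal charges on N5 and O1 are gone. The changed group is bonded directly to C2 on each side: on the left-hand side to the carbon end of the nitrile oxide, on the right-hand side to a ring carbon that holds the new bond C2-C8 and the double bond to N5.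

Structures are not part of the comparison: reactants and products are those optimised at B3LYP-D3(BJ)/def2-SVP for both levels; reaction energies are ranked with their signs, the more negative being the lower, and not ranked at 1.0 kcal/mol or less apart; the four reaction energies are electronic energies, computed for the gas phase; both reaction energies are defined alike: the difference between the separate, relaxed molecules of the two sides, with the left-hand side subtracted.

Taken at B3LYP-D3(BJ)/def2-SVP, the reaction energy is -53.2 kcal/mol in the bromo member's case and -43.6 kcal/mol in the cyano member's; the difference comes to 9.6 kcal/mol, and the lower value belongs to the bromo member.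

At B3LYP-D3(BJ)/def2-TZVP, -50.5 kcal/mol is computed as the reaction energy of the bromo member, -40.9 kcal/mol as that of the cyano member; the two differ by 9.6 kcal/mol, with the bromo member the lower.

The cyano member's reaction energy less the bromo member's equals the energy of an exchange on paper, in which the cyano member's reaction runs forwards and the bromo member's backwards.

The step from B3LYP-D3(BJ)/def2-SVP to B3LYP-D3(BJ)/def2-TZVP changes the reaction energy of the bromo member by +2.7 kcal/mol and that of the cyano member by +2.7 kcal/mol; the difference is +9.6 kcal/mol both times: unchanged to the tenth.

From 961 reactions of this class 865 pairs were formed and counted: the median sizes are 4.4 kcal/mol for the shift of a reaction energy and 0.5 kcal/mol for the change of a difference; in eight pairs out of ten the change stays at 0.9 kcal/mol or less; ranking is possible at B3LYP-D3(BJ)/def2-SVP for 624 pairs: at B3LYP-D3(BJ)/def2-TZVP the ranking comes out the same in 541, opposite in none, too close to call in 83; this pair was itself counted.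

For one more pair from the class, estimate the difference at B3LYP-D3(BJ)/def2-TZVP by the one at B3LYP-D3(BJ)/def2-SVP; eight times out of ten the two lie within 0.9 kcal/mol; of the 624 ranked pairs the ranking survives in 541; the 0.5 kcal/mol of a difference compares with 4.4 kcal/mol for a reaction energy on its own: at least double; the accuracy of either level is not what these counts test.

In this pair the difference is the same to the tenth at both settings, within the rule's 0.9 kcal/mol; at B3LYP-D3(BJ)/def2-SVP as at B3LYP-D3(BJ)/def2-TZVP, the lower reaction energy belongs to the bromo member.

How often such an estimate holds was counted on some computed cases of the class; for further cases it may hold less often.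

The reaction energies are better taken from ωB97M-V/def2-TZVP, which on the same geometries gives -62.1 kcal/mol for the bromo member and -55.4 kcal/mol for the cyano member.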